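Let me start with what is drawn. In `O=[C:5]=[C:3](Cl)Cl`, C3 carries two chlorines and is double-bonded to C5. C5 carries a terminal oxygen. In `[O:7]=[CH:6]C1CCC1`, C6 is the aldehyde carbon: it holds one hydrogen, is double-bonded to O7, and bears a cyclobutane ring. That ring has four carbons. The product is `O=[C:5]1[O:7][C@@H:6](C2CCC2)[C:3]1(Cl)Cl`, drawn with a new four-membered ring that contains one oxygen. I can name the changes. C3-C6 forms. C5-O7 forms. C3-C5 drops to a single bond. C6-O7 drops to a single bond.

Now my questions. How high is the saddle point between these two molecules? Which kind of energy do I quote for it? From which zero do I count?

I fix my convention now. Unless something else is named, an energy here is an electronic energy at ωB97M-V/def2-TZVP on geometries from B3LYP-D3(BJ)/def2-SVP in the gas phase, and a barrier is counted from the separated molecules. On that footing, the calculation finds a barrier of 16.2 kcal/mol in electronic energy above the separated molecules at ωB97M-V/def2-TZVP//B3LYP-D3(BJ)/def2-SVP in the gas phase.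

I go through the kinds of energy in turn. The zero-point term comes next, and with it I write a barrier of 17.6 kcal/mol in electronic energy with zero-point energy above the separated molecules at ωB97M-V/def2-TZVP//B3LYP-D3(BJ)/def2-SVP in the gas phase. For the next kind I note a barrier of 16.9 kcal/mol in enthalpy above the separated molecules at ωB97M-V/def2-TZVP//B3LYP-D3(BJ)/def2-SVP in the gas phase. The enthalpy of activation is the heat taken up at constant pressure in going from the starting molecules to the saddle point.

Free energy is my next stop, in its harmonic form. Here I write a barrier of 30.5 kcal/mol in free energy (harmonic, 1 atm) above the separated molecules at ωB97M-V/def2-TZVP//B3LYP-D3(BJ)/def2-SVP in the gas phase. The treatment of the low modes is the next choice. That route gives a barrier of 31.2 kcal/mol in free energy (low modes after Grimme, 1 atm) above the separated molecules at ωB97M-V/def2-TZVP//B3LYP-D3(BJ)/def2-SVP in the gas phase. Now I change the standard state. The harmonic route gives a barrier of 28.6 kcal/mol in free energy (harmonic, 1 M) above the separated molecules at ωB97M-V/def2-TZVP//B3LYP-D3(BJ)/def2-SVP in the gas phase. The low-mode route gives a barrier of 29.3 kcal/mol in free energy (low modes after Grimme, 1 M) above the separated molecules at ωB97M-V/def2-TZVP//B3LYP-D3(BJ)/def2-SVP in the gas phase.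

All of those count from the separated molecules. The two partners also form a complex, and that is a second zero. Counting from it, I have a barrier of 20.3 kcal/mol in electronic energy above the complex of the two partners at ωB97M-V/def2-TZVP//B3LYP-D3(BJ)/def2-SVP in the gas phase.

How far apart do the two zeros lie? Counted from the complex of the two partners the barrier in electronic energy at B3LYP-D3(BJ)/def2-SVP in the gas phase is 6.8 kcal/mol higher than counted from the separated molecules. Keep basis-set superposition in mind: with a double-zeta basis, partners that sit close use each other's basis functions, so the complex and the saddle point both come out a few kcal/mol too low relative to the separated molecules.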